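Bonds to account for in `COC(=O)c1ccc(/[CH:4]=[CH:8]/[CH2:2][O:3][CH:5]=[CH2:7])cc1>>COC(=O)c1ccc([C@H:4]([CH2:7][CH:5]=[O:3])[CH:8]=[CH2:2])cc1`: C7-C4 has to be made, O3-C2 has to be broken. As drawn, from left to right, this step is a Claisen-type [3,3]-sigmatropic rearrangement of an allyl vinyl or allyl aryl ether, sulfide or amine.

The reactant `[CH2:7]=[CH:5][O:3][CH2:2]/[CH:8]=[CH:4]/c1ccc(C(=O)OC)cc1` is an open chain hung on a benzene ring, and the six reacting atoms run along it in this order: C4, C8, C2, O3, C5, C7. C4 and C8 are the two carbons of an alkene drawn trans, each with one hydrogen. C4 carries the benzene ring directly. C2 is a methylene between C8 and the ether oxygen O3. On the other side of O3 sits the vinyl group: C5 with one hydrogen, C7 a terminal methylene. Para to the chain on the benzene ring stands a methyl ester, drawn unchanged on both sides and absent from the list of bonds that change. Apart from that aryl group on C4, the reacting atoms bear only hydrogens as substituents.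

Besides the two bonds named, four others change order. C5-O3 rises to a double bond. C2-C8 rises to a double bond. C7-C5 drops to a single bond, and C8-C4 drops to a single bond.

The product `[CH2:2]=[CH:8][C@@H:4]([CH2:7][CH:5]=[O:3])c1ccc(C(=O)OC)cc1` has a terminal vinyl group made of C8 and C2, and an aldehyde at C5, which bears O3 and one hydrogen. C7 is now a methylene linking C5 to C4. C4 is a new stereocentre, holding a hydrogen, the aryl group, C7 and C8, and it is drawn as one configuration.

On geometries from B3LYP-D3(BJ)/def2-SVP throughout: electronic energies in the gas phase, with barriers from the reactant at its lowest located minimum. 28.5 kcal/mol at B3LYP-D3(BJ)/def2-SVP, 26.3 kcal/mol at B3LYP-D3(BJ)/def2-TZVP: this step's barrier moves by -2.2 kcal/mol between the two. The 2,091 steps of its class computed alike show -1.3 kcal/mol in the median for that change, eight of ten between -2.2 kcal/mol and -0.1 kcal/mol: this step lies at the lower edge of that span. In eight of ten or more of these steps the class's median, added to the barrier at B3LYP-D3(BJ)/def2-SVP, gave the barrier at B3LYP-D3(BJ)/def2-TZVP to within 1.2 kcal/mol: on a next step of the class computed alike allow for that much. This step's own sum, 27.2 kcal/mol, misses its barrier at B3LYP-D3(BJ)/def2-TZVP by 0.9 kcal/mol: within the allowance.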